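`CC[C@@:2]1(F)[CH:3]=[CH:7][C:4]1=O`

What happens to a cyclobutenone that carries a fluorine and an ethyl group on one ring carbon, and how high is the barrier?

Let us start with the ring itself and read it atom by atom. C2 is the saturated ring carbon, and it carries the fluorine and the ethyl group. With its ring bonds to C3 and C4, that makes four different substituents, so C2 is a stereocentre. Next to it stands C4, the carbonyl carbon, with its oxygen doubly bonded. C3 and C7 each carry one hydrogen and are joined by the ring's double bond. The four atoms C2, C3, C7 and C4 close a four-membered ring. The step as drawn is `CC[C@@:2]1(F)[CH:3]=[CH:7][C:4]1=O>>CC/[C:2](F)=[CH:3]/[CH:7]=[C:4]=O`.

Now look at the right-hand side. The ring is gone, and C2 and C4 share no bond. So C4-C2, the single bond between the saturated carbon and the carbonyl carbon, is the bond that breaks. Take the other atoms one at a time. C4 has lost a neighbour, and C4-C7 rises to a double bond. C4 now stands between two double bonds, one to C7 and one to oxygen, which makes it a ketene unit. C2 has lost the same bond, and C3-C2 rises to a double bond. C7-C3, the double bond of the ring, drops to a single bond. One bond breaks, none forms, and the other three change their order. The chain of four carbons stays connected, and no hydrogen moves. C2 ends up with three neighbours, so the stereocentre of the reactant is gone. The product is drawn with a fixed geometry at its C2-C3 double bond: the ethyl group lies trans to C7, and the fluorine lies cis to it. How high is the saddle point between these two structures?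

No structure was relaxed in a solvent: each number there rests on single points at the gas-phase geometries and is set against the gas phase; energies are electronic, at B3LYP-D3(BJ)/def2-SVP, the barrier counted from the minimum at the reactant end of the path; 0.5 kcal/mol or less counts as about the same. In the calculation, the opening of the ring has a barrier of 33.7 kcal/mol in the gas phase. In acetonitrile the conductor-like model raises the barrier by 1.3 kcal/mol and SMD raises it by 1.6 kcal/mol. C2 keeps its fluorine and its ethyl group through the whole step, and C4 keeps its oxygen. In toluene the conductor-like model raises the barrier by 0.7 kcal/mol and SMD raises it by 1.0 kcal/mol. Of the two solvents in the conductor-like model, acetonitrile gives the higher barrier, by 0.6 kcal/mol. The charges are IAO charges. The labelled atoms are C2, the carbon that bears the fluorine and the ethyl group, C3 and C7, the two carbons of the ring's double bond, and C4, the carbonyl carbon; at them C4-C2 breaks, C3-C2 and C4-C7 each rise to a double bond, and C7-C3 drops to a single bond. The labelled atoms bear about as much charge, whatever its sign, at the transition state as at the reactant end of the path. In every 100 steps computed alike whose labelled atoms bear about as much charge, signs aside, at the transition state, acetonitrile in the conductor-like model lowers the barrier in 54, raises it in 13 and leaves it about the same in 33: this step belongs to the 13 with the higher barrier; in SMD acetonitrile raises this step's barrier.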